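A: The bonds to be made and broken in `[C@@H]1(CC(C(O)=O)=C[C@@H]([N:4]2CC(CC)(CC)C2)[C@@H]1NC(=O)C)N.C=C[CH2:2][Br:6]>>[C@@H]1(N)[C@@H](NC(C)=O)[C@H]([N+:4]2(CC(CC)(C2)CC)[CH2:2]C=C)C=C(C(=O)O)C1.[Br-:6]` are N4-C2, which forms, and C2-Br6, which breaks.
B: The change drawn is a halide displacement at carbon by a tertiary amine.
A: In the product N4 bears a formal positive charge and Br6 is a bromide anion.
B: How high is the saddle point between those two sides? In which kind of energy is that height quoted, and from what zero is it counted?
A: Let me fix the convention: the measure is gas-phase electronic energy, from the isolated molecules, unless said otherwise. The origin of the coordinates and energies is a neural network potential named OrbMol v2.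
B: And the height in that convention?
A: This step has a 23.1 kcal/mol barrier, in electronic energy, above the separated molecules. The barrier is that of a single starting conformer.
B: That counts the electronic energy alone. What does the move to free energy do?
A: Free energy (298 K and 1 atm, Grimme's treatment of low modes) instead of electronic energy raises the barrier measured from the separate molecules by 15.1 kcal/mol.
B: What is meant by low modes after Grimme?
A: Each vibration's entropy lies between that of a harmonic oscillator and that of a free rotor, and the softer the vibration, the closer to the rotor, while zero-point energy and enthalpy stay harmonic.
B: And the resulting figure for the saddle point?
A: The step now has a 38.2 kcal/mol barrier, in free energy, above the separate molecules.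
B: Both of those count from the separated molecules. What other zero can the step be given?
A: The two partners held together as one minimum on the reactant side. There the step has a 28.6 kcal/mol barrier, in electronic energy, above the two partners' complex.
B: How far apart do the two zeros lie?
A: From the complex of the two partners the electronic barrier is 5.5 kcal/mol higher than from the separated molecules.
B: And the free energy from that same zero?
A: This step has a 30.7 kcal/mol barrier, in free energy, above the complex of both partners. The potential stands in for ωB97M-V with def2-TZVPD.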